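Notes to self on `c1ccc([N+:3](=[CH2:4])[O-:7])cc1.CO[C:1]#[CH:8]>>CO[C:1]1=[CH:8][O:7][N:3](c2ccccc2)[CH2:4]1`. Start with who sits where. In the nitrone `c1ccc([N+:3](=[CH2:4])[O-:7])cc1`, N3 carries the phenyl ring and the formal positive charge, O7 the negative one, and C4 is a bare methylene end. In the alkyne `CO[C:1]#[CH:8]`, C1 bears the methoxy group and C8 is the terminal carbon with its one hydrogen. Two bonds form: C4-C1 closes on the methoxy-bearing carbon and O7-C8 closes on the terminal one. C4-N3 drops to a single bond and C1-C8 drops to a double bond. The reacting atoms form a ring of five atoms at the transition state, and the product is `COC1=CON(c2ccccc2)C1`.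

Before any number, the blind reasoning. The forecaster reasoned that the methoxy group pushes nucleophilic character toward the terminal alkyne carbon. It thought of the nitrone carbon as the electrophilic end of the dipole and of the oxygen as the nucleophilic end. To the forecaster this pairing was the electronically mismatched one, so the barrier should sit somewhat above that of the matched pairing. The forecaster judged that both partners are open at their reacting ends, which should keep the cost from climbing further. For the reaction energy it expected a strongly negative value, since two new sigma bonds would replace two pi bonds. The forecaster argued that the product would keep a double bond as an enol ether, slightly tempered by an expected loss of conjugation with the phenyl ring.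

Convention for what comes next: the level is ωB97M-V/def2-TZVP//B3LYP-D3(BJ)/def2-SVP in the gas phase and the energies are given in electronic energy, unless something else is named; a barrier is counted from the separated molecules. The saddle point then stands at a barrier in electronic energy above the separated molecules at ωB97M-V/def2-TZVP//B3LYP-D3(BJ)/def2-SVP in the gas phase that comes to 10.8 kcal/mol. On the height of the climb, the blind forecast of 16.0 kcal/mol for the barrier in electronic energy above the separated molecules at ωB97M-V/def2-TZVP//B3LYP-D3(BJ)/def2-SVP in the gas phase lies 5.2 kcal/mol over the calculated value. Across the whole step the calculation finds a reaction energy of -57.4 kcal/mol in electronic energy between the separate, relaxed molecules of the two sides at ωB97M-V/def2-TZVP//B3LYP-D3(BJ)/def2-SVP in the gas phase. The blind forecast of -48.0 kcal/mol for the reaction energy in electronic energy between the separate, relaxed molecules of the two sides at ωB97M-V/def2-TZVP//B3LYP-D3(BJ)/def2-SVP in the gas phase lies 9.4 kcal/mol over the calculated value.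

Now the starting point of the count. With the other zero, the same saddle point has a barrier in electronic energy above the complex of the two partners at ωB97M-V/def2-TZVP//B3LYP-D3(BJ)/def2-SVP in the gas phase that comes to 15.6 kcal/mol. At the geometry's own level, counted from the complex of the two partners the barrier in electronic energy at B3LYP-D3(BJ)/def2-SVP in the gas phase is 6.7 kcal/mol higher than counted from the separated molecules. One caution: in a basis of this size each partner borrows the other's basis functions once the two are close, which lowers the complex and the transition state by a few kcal/mol against the separated molecules (basis-set superposition).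

Then the level of theory: keeping the structures of the saddle point and of the minima on both sides as B3LYP-D3(BJ)/def2-SVP gave them, the barrier in electronic energy above the separated molecules in the gas phase is 5.7 kcal/mol at B3LYP-D3(BJ)/def2-SVP, 5.0 kcal/mol at B3LYP-D3(BJ)/6-31G(d), 10.3 kcal/mol at M06-2X/6-311+G(d,p), 8.7 kcal/mol at ωB97X-D/def2-SVP and 10.8 kcal/mol at ωB97M-V/def2-TZVP. As shifts: set against B3LYP-D3(BJ)/def2-SVP, B3LYP-D3(BJ)/6-31G(d)//B3LYP-D3(BJ)/def2-SVP moves the barrier, counted from the separated molecules, by 0.7 kcal/mol, which counts as about the same, both in electronic energy in the gas phase. Next, set against B3LYP-D3(BJ)/def2-SVP, ωB97X-D/def2-SVP//B3LYP-D3(BJ)/def2-SVP raises the barrier, counted from the separated molecules, by 3.0 kcal/mol, both in electronic energy in the gas phase. Finally, set against B3LYP-D3(BJ)/def2-SVP, M06-2X/6-311+G(d,p)//B3LYP-D3(BJ)/def2-SVP raises the barrier, counted from the separated molecules, by 4.6 kcal/mol, both in electronic energy in the gas phase.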